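`C[C:9]1(C)[O:6][C:3](=O)[C:7]1(C)C`

Two methyl groups sit on C9, two more sit on C7, and C3 carries a carbonyl oxygen: `C[C:9]1(C)[O:6][C:3](=O)[C:7]1(C)C>>C[C:9](C)=[C:7](C)C.O=[C:3]=[O:6]`.

Sorted by what happens to the bonds, this step stands with steps that start from one molecule, from two public data sets, recomputed alike, in which likewise a carbon-carbon bond breaks, a carbon-oxygen bond breaks, a carbon-carbon single bond becomes a double bond and a carbon-oxygen single bond becomes a double bond. Of a structure only the changing bonds, and which of them have an atom in common, decide on membership; 9 non-hydrogen atoms is the largest member's size.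

What is the starting molecule? It is a lactone with a four-membered ring, which runs from C3 through O6, C9 and C7 back to C3. The carbonyl carbon C3 is bonded to the ring oxygen O6, so the ester group lies inside the ring. C9 bears that ring oxygen, and C7 stands next to the carbonyl carbon. C9 and C7 are bonded to each other, and neither carries a hydrogen.

Which ring bonds are lost? C7-C3 breaks, and C9-O6 breaks. The ring opens at these two places and the molecule falls into two pieces.

What shape do the reacting atoms take at the saddle point? There, C3, O6, C9 and C7 form a ring of four atoms.

What comes out? C9-C7 rises to a double bond in `CC(C)=C(C)C`, an alkene whose only substituents are the four methyl groups. C3-O6 rises to a double bond in carbon dioxide, `O=[C:3]=[O:6]`, where C3 now bears two double bonds to oxygen.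

Gas phase, electronic energies, barriers from the minimum at the reactant end of the path; the geometries come from B3LYP-D3(BJ)/def2-SVP.

34.5 kcal/mol at B3LYP/def2-SVP, 33.5 kcal/mol at B3LYP-D3(BJ)/def2-SVP: this step's barrier moves by -1.0 kcal/mol between the two. Of its class 99 steps are computed alike: for them that move has a median of -0.5 kcal/mol, and eight of ten lie between -0.8 kcal/mol and -0.2 kcal/mol: this step lies under the lower end of that span. To estimate the barrier at B3LYP-D3(BJ)/def2-SVP of a next step computed alike, take its barrier at B3LYP/def2-SVP, add the median of the class and keep 0.3 kcal/mol as allowance; eight of ten or more of the counted steps lay inside. Left as it stands, this step's 34.5 kcal/mol at B3LYP/def2-SVP lies 1.0 kcal/mol from its barrier at B3LYP-D3(BJ)/def2-SVP; the class's median added gives a sum of 34.0 kcal/mol, 0.5 kcal/mol away: outside the allowance. This step belongs to the 99 steps counted.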